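In `c1ccc([N-:6][N+:2]#[CH:9])cc1.COCC[C:4]#[CH:7]>>COCC[c:4]1[n:6](-c2ccccc2)[n:2][cH:9][cH:7]1` two bonds have to be made, C9-C7 and N6-C4, and no pair of atoms bonded on the left side is separated on the right. The step drawn here, read from left to right, is a 1,3-dipolar cycloaddition of a nitrile imine to an alkyne. The nitrile imine `[CH:9]#[N+:2][N-:6]c1ccccc1` is an open chain of C9, N2 and N6: C9 bears one hydrogen and a triple bond to N2, N2 bears the formal positive charge, and N6 bears the formal negative charge and a phenyl group. The alkyne `[CH:7]#[C:4]CCOC` is terminal, with a triple bond between C4 and C7: C7 bears one hydrogen, and C4 bears a chain of two methylene groups that ends in a methoxy group. The product `COCC[c:4]1[cH:7][cH:9][n:2][n:6]1-c1ccccc1` is a neutral pyrazole, a five-membered ring of N6, N2, C9, C7 and C4. The new bond C9-C7 joins the hydrogen-bearing carbon of the nitrile imine to the hydrogen-bearing end of the alkyne. The new bond N6-C4 joins the phenyl-bearing nitrogen to the alkyne carbon that holds the chain. The phenyl group on N6 and the chain on C4 thus stand on neighbouring ring atoms, while C9 and C7 each carry a hydrogen. Both triple bonds of the reactants are gone from the product. The formal charges on N2 and N6 are gone as well. In this class two molecules become one; the level is B3LYP-D3(BJ)/def2-SVP in the gas phase, for geometries and harmonic frequencies too; for both reaction energies the reactant side's energy is taken off the product side's: a difference between the separate, relaxed molecules of the two sides. This step's reaction energy: -108.7 kcal/mol in electronic energy, -102.0 kcal/mol with zero-point energy; the correction is +6.7 kcal/mol. Joining two molecules into one turns part of their free motion into vibrations; each vibration holds zero-point energy even at absolute zero, and the product side carries more of that energy. Taking every class together, over 22,029 computed steps in which two molecules become one, none larger than 28 non-hydrogen atoms, the correction has a median of +4.5 kcal/mol, and four in five lie between +3.4 kcal/mol and +5.6 kcal/mol; a step of an unknown class can go by this: add 4.5 kcal/mol to its electronic reaction energy, give or take 1.1 kcal/mol. That count is mostly of cycloadditions, though, and a whole class of any kind can lie outside its margin. +5.8 kcal/mol is the median correction of 384 counted steps of this one class; four in five of them lie from +5.3 kcal/mol to +7.0 kcal/mol; the step told here stands inside that range. On a further step of the class the estimate of the reaction energy with zero-point energy is its electronic reaction energy plus 5.8 kcal/mol, give or take 1.2 kcal/mol, that range's farthest reach from its median; both margins are on the correction between the two kinds of energy, neither on the level's own error. For this step the count of molecules alone leads to -104.2 kcal/mol, the calculation to -102.0 kcal/mol: a gap of 2.2 kcal/mol, outside the count's margin of 1.1 kcal/mol. The class's rule, worked likewise: -108.7 kcal/mol plus 5.8 kcal/mol gives -102.9 kcal/mol, 0.9 kcal/mol from the computed -102.0 kcal/mol, inside the class's margin of 1.2 kcal/mol; of the two the class's rule lands nearer.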